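A: In `C[C@:1]12[C@@H](C(=O)C(F)(F)F)C[C@H:7]([CH:9]=[N:6]1)[N:5]=[N:3]2>>C[C:1]1=[N:6][CH:9]=[CH:7]C[C@@H]1C(=O)C(F)(F)F.[N:5]#[N:3]` the two bonds that have to go are C1-N3 and N5-C7, and nothing new is joined.

B: What happens to the bonds that remain?

A: N3-N5 ends up in `N#N`. C1-N6 rises to a double bond, C7-C9 rises to a double bond, and C9-N6 drops to a single bond. The ring left behind in `C[C:1]1=[N:6][CH:9]=[CH:7]C[C@@H]1C(=O)C(F)(F)F` has six members: C1, N6, C9, C7, a methylene carbon and the carbon that bears the trifluoroacetyl group.

B: As drawn, from left to right, this step is a retro-Diels-Alder loss of dinitrogen from the bicyclic adduct of an azine and an alkene.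

A: Two things are open, then. How high is the saddle point, and how far does that number shift from level to level?

B: Start with the structures. Where do they come from?

A: The saddle point and the minima on both sides were optimised at B3LYP-D3(BJ)/def2-SVP, and each other level is a single point on those structures. Barriers are counted from the reactant at its lowest located minimum; unless something else is named they are given in electronic energy, in the gas phase, at B3LYP-D3(BJ)/def2-SVP. On those terms the calculation finds a barrier of 6.7 kcal/mol in electronic energy above the reactant at its lowest located minimum at B3LYP-D3(BJ)/def2-SVP in the gas phase. For the whole step it has a reaction energy in electronic energy between the separate, relaxed molecules of the two sides at B3LYP-D3(BJ)/def2-SVP in the gas phase that comes to -33.7 kcal/mol.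

B: What does the dispersion term contribute to that barrier?

A: At B3LYP-D3(BJ)/def2-SVP, in electronic energy, the D3(BJ) dispersion term moves the barrier, counted from the reactant at its lowest located minimum, by 0.2 kcal/mol, which counts as about the same.

B: Now the levels that lack that term, one basis set after the other.

A: The first single point brings a barrier of 6.5 kcal/mol in electronic energy above the reactant at its lowest located minimum at B3LYP/def2-SVP//B3LYP-D3(BJ)/def2-SVP in the gas phase. For the step it comes with a reaction energy in electronic energy between the separate, relaxed molecules of the two sides at B3LYP/def2-SVP//B3LYP-D3(BJ)/def2-SVP in the gas phase that comes to -39.4 kcal/mol.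

B: And the other basis set?

A: Here the calculation has a barrier of 6.5 kcal/mol in electronic energy above the reactant at its lowest located minimum at B3LYP/6-31G(d)//B3LYP-D3(BJ)/def2-SVP in the gas phase. The step itself shows a reaction energy in electronic energy between the separate, relaxed molecules of the two sides at B3LYP/6-31G(d)//B3LYP-D3(BJ)/def2-SVP in the gas phase that comes to -37.5 kcal/mol. In electronic energy in the gas phase, the change from B3LYP-D3(BJ)/def2-SVP to B3LYP/6-31G(d)//B3LYP-D3(BJ)/def2-SVP moves the barrier, counted from the reactant at its lowest located minimum, by 0.2 kcal/mol, which counts as about the same.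

B: Which level comes next?

A: The next single point returns a barrier of 9.2 kcal/mol in electronic energy above the reactant at its lowest located minimum at PBE0-D3(BJ)/def2-TZVP//B3LYP-D3(BJ)/def2-SVP in the gas phase. For the step there is a reaction energy in electronic energy between the separate, relaxed molecules of the two sides at PBE0-D3(BJ)/def2-TZVP//B3LYP-D3(BJ)/def2-SVP in the gas phase that comes to -30.1 kcal/mol. In electronic energy in the gas phase, the change from B3LYP-D3(BJ)/def2-SVP to PBE0-D3(BJ)/def2-TZVP//B3LYP-D3(BJ)/def2-SVP raises the barrier, counted from the reactant at its lowest located minimum, by 2.5 kcal/mol.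

B: And the one after that?

A: That single point carries a barrier of 10.3 kcal/mol in electronic energy above the reactant at its lowest located minimum at ωB97M-V/def2-TZVP//B3LYP-D3(BJ)/def2-SVP in the gas phase. The step comes with a reaction energy in electronic energy between the separate, relaxed molecules of the two sides at ωB97M-V/def2-TZVP//B3LYP-D3(BJ)/def2-SVP in the gas phase that comes to -36.2 kcal/mol. In electronic energy in the gas phase, the change from B3LYP-D3(BJ)/def2-SVP to ωB97M-V/def2-TZVP//B3LYP-D3(BJ)/def2-SVP raises the barrier, counted from the reactant at its lowest located minimum, by 3.6 kcal/mol.

B: One level remains. What are its numbers?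

A: The saddle point stands at a barrier of 11.5 kcal/mol in electronic energy above the reactant at its lowest located minimum at ωB97X-D/def2-SVP//B3LYP-D3(BJ)/def2-SVP in the gas phase. For the step the calculation has a reaction energy in electronic energy between the separate, relaxed molecules of the two sides at ωB97X-D/def2-SVP//B3LYP-D3(BJ)/def2-SVP in the gas phase that comes to -31.8 kcal/mol. In electronic energy in the gas phase, the change from B3LYP-D3(BJ)/def2-SVP to ωB97X-D/def2-SVP//B3LYP-D3(BJ)/def2-SVP raises the barrier, counted from the reactant at its lowest located minimum, by 4.8 kcal/mol.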